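Let us start with what the forecaster has on the board and what it lacks. It has the drawn reaction, `C[O-:5].C#C[CH2:4][Br:8]>>C#C[CH2:4][O:5]C.[Br-:8]`, the two bonds that change, and the level and the medium; it has no computed energy and no computed length. From the drawing alone we read this much: `C[O-:5]` carries a formal negative charge on O5, and in `C#C[CH2:4][Br:8]` the methylene carbon C4 carries Br8 on one side and an ethynyl group on the other. O5-C4 forms, C4-Br8 breaks, and the products are `C#C[CH2:4][O:5]C` and `[Br-:8]`. To keep our names straight, partner A is `C[O-:5]`, which bears O5, and partner B is `C#C[CH2:4][Br:8]`, which bears C4 and Br8.

Now the reasoning from the structures. The forecaster pictured a displacement at C4 with the oxygen coming in opposite the bromine. It reasoned that the triple bond next to C4 would spread out the developing charge at the transition state. The forecaster thought that bromide should depart readily, and it thought that a small anionic oxygen nucleophile should stay potent in a polar aprotic medium. From these three points it expected a barrier that is easy to cross when counted from the complex of the two partners. The forecaster argued that the reaction should release a great deal of free energy, and it reasoned that this would push the transition state toward the reactant side. On geometry, it expected the bromine to have moved only part of its way out, and it expected the oxygen to have covered a greater share of its approach. The forecaster concluded that the transition state would be early.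

We turn to the optimised saddle point, and we take geometry before energy. For the forming bond the calculation finds an O5-C4 distance of 2.43 Å at the transition state, against an O5-C4 distance of 1.42 Å at the product end of the path. The blind forecast of 2.05 Å for O5-C4 at the transition state is 0.38 Å shorter than the calculated value. The breaking bond starts with a C4-Br8 distance of 2.01 Å at the reactant end of the path, and the saddle point has a C4-Br8 distance of 2.23 Å at the transition state. On that bond, the forecast of 2.45 Å for C4-Br8 is 0.22 Å longer than the calculated value. The three reacting atoms make an angle O5-C4-Br8 of 165° at the transition state.

How far have the bonds come? A word on conventions here: the bond orders are of Wiberg's kind, in the IAO basis and the charges are IAO charges, at B3LYP-D3(BJ)/ma-def2-SVP (with p functions on hydrogen). We then read an O5-C4 bond order of 0.17 at the transition state and a C4-Br8 bond order of 0.67. Averaged over the pair, the two forming and breaking bonds have made 20% of their change in bond order on average. Charge has moved as well: partner A has given up 0.20 e of charge at the transition state. On the leaving atom we see -0.14 e on Br8 at the reactant end of the path and -0.38 e on Br8 at the transition state. As to where the saddle point lies on the path, the blind forecast that the transition state would be early holds: this is an early transition state.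

What remains is the height of the climb. We fix the convention once: unless something else is named, an energy here is a free energy (harmonic, 1 atm) at ωB97M-V/def2-TZVP on geometries from B3LYP-D3(BJ)/ma-def2-SVP (with p functions on hydrogen) in a conductor-like polarizable continuum model of acetonitrile, and a barrier is counted from the complex of the two partners; the geometries were optimised in that medium too. Between the ends of the path the computed structures give a -50.3 kcal/mol reaction energy in free energy (harmonic, 1 atm) between the minima at the two ends of the path at ωB97M-V/def2-TZVP//B3LYP-D3(BJ)/ma-def2-SVP (with p functions on hydrogen) in a conductor-like polarizable continuum model of acetonitrile. For the climb itself we have an 8.9 kcal/mol barrier in free energy (harmonic, 1 atm) above the complex of the two partners at ωB97M-V/def2-TZVP//B3LYP-D3(BJ)/ma-def2-SVP (with p functions on hydrogen) in a conductor-like polarizable continuum model of acetonitrile. The blind forecast of 12.0 kcal/mol for the barrier in free energy (harmonic, 1 atm) above the complex of the two partners at ωB97M-V/def2-TZVP//B3LYP-D3(BJ)/ma-def2-SVP (with p functions on hydrogen) in a conductor-like polarizable continuum model of acetonitrile lies 3.1 kcal/mol over the calculated value.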